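The reactant `[H]/N=N\[C:5](=O)[CH2:4][C:3](=O)[OH:6]` is a chain in which a methylene carbon, C4, stands between two carbonyl carbons. C5 bears its carbonyl oxygen and the diazenyl group. C3 bears its carbonyl oxygen and the hydroxyl oxygen O6, so C3 is the carbon of a carboxylic acid group. The products are `[CH2:4]=[C:3]=O` and `[H]/N=N\[C:5](=O)[OH:6]`. To get from one side to the other, C5-O6 forms, while C4-C5 breaks and C3-O6 breaks. The hydroxyl group is handed over from C3 to C5 with its hydrogen still on O6. C3 and C4 leave as the carbon pair of the product that holds no nitrogen. The reacting atoms C3, C4, C5 and O6 form a ring of four atoms at the transition state.

What would one expect from the drawn structures alone? The forecaster reasoned that a four-centre exchange with no proton relay would be demanding, and it reasoned that the cumulated product would be costly to make. The forecaster thought the diazenyl group on C5 would help the attack of O6 somewhat, but it expected the climb to stay large all the same. For the sequence, the forecaster pictured O6 leaning toward C5 as in an addition to a ketone, and it expected the old bonds to let go only afterwards. The new bond to oxygen was therefore expected to change before the carbon-carbon bond. The forecaster inferred that the path would pass a tetrahedral-like region, so that an addition stage would be followed by a fragmentation stage. It expected the saddle point to sit midway.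

Two conventions are needed for following the path. On energies, barriers are counted from the minimum at the reactant end of the path; unless something else is named they are given in electronic energy, in the gas phase, at B3LYP-D3(BJ)/def2-SVP. On bonding, by bond order is meant the Wiberg bond order in the IAO basis.

The place to look at the start of the stretch is the gap between O6 and C5, set beside the two bonds that are still drawn in the reactant: at 1% of the stretch of the path in which the bonds change the electronic energy at B3LYP-D3(BJ)/def2-SVP in the gas phase is 13.4 kcal/mol above the minimum at the reactant end of the path, with C5-O6 at 2.19 Å (bond order 0.07), C4-C5 at 1.52 Å (0.95), C3-O6 at 1.38 Å (1.01).

The next thing to look at is the four-membered ring near the top of the profile, where O6 stands between its old partner C3 and its new partner C5: at 50% of that stretch the energy is 58.9 kcal/mol, with C5-O6 at 1.52 Å (bond order 0.73), C4-C5 at 1.64 Å (0.74), C3-O6 at 2.11 Å (0.20). The forecast that the old bonds would let go only after the addition does not hold for C3-O6, which is already mostly broken while C5-O6 is still forming. The location of the saddle point is a separate question, and the transition state lies at 47% of the stretch of the path in which the bonds change.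

The top of this profile corresponds to a 59.0 kcal/mol barrier in electronic energy above the minimum at the reactant end of the path at B3LYP-D3(BJ)/def2-SVP in the gas phase. A single-point energy on the same geometries yields a 58.0 kcal/mol barrier in electronic energy above the minimum at the reactant end of the path at ωB97M-V/def2-TZVP//B3LYP-D3(BJ)/def2-SVP in the gas phase. On the height of the climb, the blind forecast of 45.0 kcal/mol for the barrier in electronic energy above the minimum at the reactant end of the path at B3LYP-D3(BJ)/def2-SVP in the gas phase was 14.0 kcal/mol too low.

How do the two breaking bonds compare? At the saddle point C3-O6 is further along than C4-C5 at the transition state, and along the path C3-O6 changes before C4-C5. Concerning the forming bond and the carbon-carbon bond, the blind forecast that C5-O6 would change before C4-C5 along the path holds: along the path C4-C5 lags behind C5-O6. The forecast that the transition state would be central holds: judged by how far the bond changes have come, the transition state is central. As to the number of stages, the forecast that the path would run in two stages does not hold: the path runs in one stage.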